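`COC[n:2]1[n:4][c:5](C)[o:1][c:9]1=O`

The bonds that have to change, C5-O1 and N2-C9, are read from the labelled reaction `COC[n:2]1[n:4][c:5](C)[o:1][c:9]1=O>>COC[N-:2][N+:4]#[C:5]C.O=[C:9]=[O:1]`. The step drawn here, read from left to right, is a loss of carbon dioxide from a 1,3,4-oxadiazol-2(3H)-one to a nitrile imine. The reactant `COC[n:2]1[n:4][c:5](C)[o:1][c:9]1=O` is a five-membered ring of the atoms N2, N4, C5, O1 and C9. N2 carries a methoxymethyl group through its methylene carbon, C5 carries a methyl group, and C9 carries an exocyclic carbonyl oxygen. Two bonds break and none forms. C5-O1 breaks, and C9-O1 rises to a double bond. N2-C9 breaks as well, and C9 leaves with its two oxygens as carbon dioxide, `O=C=O`. The other product is `C[C:5]#[N+:4][N-:2]COC`. The three atoms C5, N4 and N2 form an open chain in it, with N4 at the centre, the methyl group on C5 and the methoxymethyl group on N2. C5-N4, a double bond in the ring, rises to a triple bond. N4 bears a formal positive charge and N2 a formal negative charge. No structure was relaxed in a solvent model: each such model acts on the gas-phase geometries as they are; every barrier is taken from the reactant at its lowest located minimum; the barriers told here are electronic energies, all at B3LYP-D3(BJ)/def2-SVP. For this step a barrier of 47.5 kcal/mol in a conductor-like polarizable continuum model of acetonitrile stands beside one of 48.0 kcal/mol in the SMD (solvation model based on density) continuum model of acetonitrile: a change of +0.5 kcal/mol. Across the 111 steps counted in this class, the same change of model shifts the barrier by +0.5 kcal/mol in the median, and by +0.2 kcal/mol to +0.8 kcal/mol in eight of ten; this step, itself counted, lies within that span. If a further step of this class is in question, add 0.5 kcal/mol to its barrier in the conductor-like model of acetonitrile to estimate the one in the SMD model of acetonitrile, in most cases within 0.3 kcal/mol, the span's greatest distance from the median; the margin is on the shift alone, not on how true either model is; more than half of the median shift is margin here (0.3 kcal/mol of 0.5 kcal/mol): the direction carries to a further step, the size much less so. Put to this step, the rule gives 47.5 kcal/mol plus 0.5 kcal/mol, or 48.0 kcal/mol: to the tenth the barrier computed in the SMD model of acetonitrile; with nothing added the gap would be 0.5 kcal/mol.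

How often such an estimate holds was counted on some computed cases of the class; for further cases it may hold less often.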